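The tert-butyl member: `Cl[C:1]([CH:4]=[C:8]=[O:5])=[O:9].CC(C)(C)C[C:3](C)=[O:7]>>CC(C)(C)C[C@@:3]1(C)[O:9][C:1](Cl)=[CH:4][C:8](=[O:5])[O:7]1`

The cyclopropyl member: `Cl[C:1]([CH:4]=[C:8]=[O:5])=[O:9].C[C:3](CC1CC1)=[O:7]>>C[C@@:3]1(CC2CC2)[O:9][C:1](Cl)=[CH:4][C:8](=[O:5])[O:7]1`

Taken from left to right as drawn, the one reaction is a [4+2] cycloaddition of an alpha-oxoketene with a carbonyl compound to a 1,3-dioxin-4-one and so is the other.

Single change between the two structures: the tert-butyl member carries a tert-butyl group where the cyclopropyl member carries a cyclopropyl group. Left-hand side of each reaction, two molecules. One is the alpha-oxoketene: C1 bears chlorine, is double-bonded to O9 and is joined to C4, and C4 is the ketene carbon linked to C8, which ends in O5. The other is a methyl ketone with carbonyl carbon C3 and carbonyl oxygen O7, and a methylene on C3 as its second carbon substituent. Right-hand side, one molecule, built on a six-membered ring. The ring atoms in sequence are C3, O9, C1, C4, C8 and O7.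

New on the right-hand side: the bonds O9-C3 and C8-O7. C3-O7 drops to a single bond, and so do O9-C1 and C4-C8. C1-C4 rises to a double bond.

On both sides the changed group sits on the methylene attached to C3, one carbon removed from that atom, whose bonds change.

The same structures, those optimised at B3LYP-D3(BJ)/def2-SVP, are used at both levels; a reaction energy is, for both members, the difference between the separate, relaxed molecules of the two sides, left-hand side subtracted from right-hand side; a difference of 1.0 kcal/mol or less is too close to call; above that, the lower reaction energy is the more negative or less positive one; only the level changes; the reaction energies stay electronic and in the gas phase.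

The tert-butyl member has a reaction energy of -17.8 kcal/mol at B3LYP-D3(BJ)/def2-SVP, the cyclopropyl member one of -20.3 kcal/mol, so that the cyclopropyl member lies 2.5 kcal/mol lower.

At B3LYP-D3(BJ)/def2-TZVP the reaction energy of the tert-butyl member is -10.4 kcal/mol and that of the cyclopropyl member -13.3 kcal/mol: a difference of 2.9 kcal/mol, and the cyclopropyl member lies lower.

Run the cyclopropyl member's reaction forwards and the tert-butyl member's backwards, on paper: the energy of that exchange is the cyclopropyl member's reaction energy less the tert-butyl member's.

The shifts from B3LYP-D3(BJ)/def2-SVP to B3LYP-D3(BJ)/def2-TZVP are +7.4 kcal/mol (the tert-butyl member) and +7.0 kcal/mol (the cyclopropyl member); the difference between the two changes by 0.4 kcal/mol, from -2.5 kcal/mol to -2.9 kcal/mol.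

For this class the count runs over 824 pairs, which draw on 468 reactions: the median sizes are 7.5 kcal/mol for the shift of a reaction energy and 0.5 kcal/mol for the change of a difference; in eight pairs out of ten the change stays at 1.0 kcal/mol or less; a lower member can be named at B3LYP-D3(BJ)/def2-SVP in 551 pairs: at B3LYP-D3(BJ)/def2-TZVP the same member is lower in 502, the other in none, and the call is too close in 49; that count includes this pair.

On a further pair from this class, the difference at B3LYP-D3(BJ)/def2-SVP is kept as the estimate at B3LYP-D3(BJ)/def2-TZVP, with 1.0 kcal/mol either way covering eight cases out of ten; in 502 of the 551 ranked pairs the lower member stays the same; one reaction energy alone shifts by 7.5 kcal/mol in the median, at least double the 0.5 kcal/mol of a difference; what is measured is the change of level, not the error of either level.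

Held against that rule, this pair's difference changes by 0.4 kcal/mol, within the rule's 1.0 kcal/mol; the cyclopropyl member stays the lower member, at B3LYP-D3(BJ)/def2-SVP and at B3LYP-D3(BJ)/def2-TZVP.

How often such an estimate holds was counted on some computed cases of the class; for further cases it may hold less often.

B3LYP-D3(BJ)/def2-TZVP puts the reaction energies too high: on the same geometries ωB97M-V/def2-TZVP gives -17.8 kcal/mol for the tert-butyl member and -20.7 kcal/mol for the cyclopropyl member.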